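What does the step `C1C[C@H:1]([CH3:2])[O:9]1>>C1C[C-:1]=[O+:9]1.[CH4:2]` do to the bonds of its reactant, and what barrier does it have?

On C1 of `C1C[C@H:1]([CH3:2])[O:9]1` stand a methyl group, whose carbon is C2, a hydrogen, H1, the ring oxygen O9 and a ring methylene group. O9 is bonded on its other side to a second methylene group, and the two methylene groups are bonded to each other. The molecule is an oxetane, a saturated ring of four atoms: one oxygen and three carbons. The steps of its class are taken from two public data sets and computed anew: those in which the same pattern of bonds between the same elements forms, breaks and changes in order.

One molecule enters the step and two leave it: `C1C[C-:1]=[O+:9]1` and `[CH4:2]`. H1 changes partners as drawn. C1-H1 breaks, and C2-H1 forms as a new bond. C2-C1 also breaks, which takes the methyl carbon out of the ring's substituents, and with H1 on it C2 now carries four hydrogens as methane. C1-O9 rises to a double bond. The ring bonds to the two methylene groups are drawn alike on both sides, and the ring of four atoms remains. In the new ring, C1 bears a formal negative charge and has two neighbours, O9 and a methylene group, while O9 bears a formal positive charge. The stereocentre drawn at C1 in the reactant is gone. At the saddle point, three of the four named atoms, C1, C2 and H1, form a ring, and C1-O9 lies outside it.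

Counted from the minimum at the reactant end of the path: electronic energies, gas phase, geometries from B3LYP-D3(BJ)/def2-SVP throughout. From M06-2X/def2-TZVP to ωB97M-V/def2-TZVP this step's barrier goes from 91.7 kcal/mol to 90.9 kcal/mol: by -0.8 kcal/mol. The class's own record, 223 steps computed alike: a median move of -0.8 kcal/mol, eight of ten from -2.2 kcal/mol to -0.2 kcal/mol: this step lies inside that span. For a next step of this class computed alike: add the class's median to the barrier at M06-2X/def2-TZVP and allow for 1.4 kcal/mol: in eight of ten or more of these steps the sum lay that near the barrier at ωB97M-V/def2-TZVP. For this step the sum is 90.9 kcal/mol and the barrier at ωB97M-V/def2-TZVP 90.9 kcal/mol: 0.0 kcal/mol apart, within the allowance; with nothing added the two barriers lie 0.8 kcal/mol apart; this step is itself among the 223 steps counted.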